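Start with the drawing, `O=[C:1]=[CH:6]Cl.BrC=[C:9]=[O:3]>>O=[C:1]1[C@@H:6](Cl)/[C:9](=C\Br)[O:3]1`: chlorine sits on C6, and bromine sits on the carbon next to C9. C6 also carries a hydrogen and is double-bonded to C1, and C1 carries the carbonyl oxygen. C9 has two double bonds, one to O3 and one to the bromine-bearing carbon. Each partner brings two cumulated double bonds. The drawn product holds a four-membered ring. That ring runs through C1, C6, C9 and O3, so O3 ends up between C9 and C1. C1 keeps its carbonyl oxygen, and C6 keeps its chlorine and its hydrogen. The bromine-bearing carbon stays outside the ring and keeps a double bond to C9. C6-C9 and C1-O3 are the new bonds. C6-C1 drops to a single bond, and C9-O3 drops to a single bond.

The step drawn here, read from left to right, is a [2+2] cycloaddition of two ketenes to a 4-alkylidene beta-lactone (the diketene type).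

What would one expect from these structures alone? The forecaster pictured the partners reacting across orthogonal pi systems, one through its carbon-carbon double bond and the other through its carbon-oxygen double bond. It reasoned that such crossed cycloadditions of cumulenes would not form both bonds in step. The forecaster reasoned that a ketene's terminal carbon was its nucleophilic end and its central carbon the electrophilic end. C6-C9 should therefore run ahead of C1-O3. The chlorine on C6 was thought to damp that nucleophilicity only mildly, and the forecaster reasoned that the bromine would help stabilize the negative charge building on the carbon-oxygen fragment of its partner. The forecaster pictured a zwitterion-like system once C6-C9 had developed, with an acylium-like C1 facing an enolate-like O3. It expected the ring closure to come afterwards with little further resistance, and it expected a path in two stages through one saddle. The forecaster judged that C6-C9 would still be short of a full bond at the saddle while C1-O3 would have barely begun, and it concluded that the transition state would be central. On the height, the forecaster thought that losing two cumulene pi systems would cost real energy, and it reasoned that the halogens would make the partners somewhat more reactive than the parent ketene. The forecaster inferred a value for the barrier from these considerations.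

Now the calculation. From here on, unless something else is named, an energy here is an electronic energy at B3LYP-D3(BJ)/def2-SVP in the gas phase, and a barrier is counted from the complex of the two partners. Likewise for the bonds, by bond order is meant the Wiberg bond order in the IAO basis.

Where does the transition state lie? The transition state lies at 35% of the stretch of the path in which the bonds change. At the saddle I want to inspect the two forming bonds, and the calculation finds that at 35% of the stretch of the path in which the bonds change the electronic energy at B3LYP-D3(BJ)/def2-SVP in the gas phase is 20.2 kcal/mol above the complex of the two partners, with C6-C9 at 1.94 Å (bond order 0.44), C1-O3 at 2.28 Å (0.14). The blind forecast that the transition state would be central does not hold: judged by how far the bond changes have come, the transition state is early.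

How high is that saddle? The optimised path has a 20.2 kcal/mol barrier in electronic energy above the complex of the two partners at B3LYP-D3(BJ)/def2-SVP in the gas phase. Beside it stands a 20.8 kcal/mol barrier in electronic energy above the complex of the two partners at ωB97M-V/def2-TZVP//B3LYP-D3(BJ)/def2-SVP in the gas phase. Taking the height of the saddle, the blind forecast of 21.0 kcal/mol for the barrier in electronic energy above the complex of the two partners at B3LYP-D3(BJ)/def2-SVP in the gas phase lies 0.8 kcal/mol over the calculated value and counts as a hit.

Do the bonds change together or one after the other? Each forming bond has its own midpoint to look up. C6-C9 is half changed at 38% of the stretch of the path in which the bonds change. C1-O3 is half changed at 65% of that stretch. For the sequence, the blind forecast that C6-C9 would change before C1-O3 along the path holds: along the path C1-O3 lags behind C6-C9. The forecast that the path would run in two stages does not hold: the path has a single stage.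

Next to look at are the same two ring contacts further along the path. At 75% of the stretch of the path in which the bonds change the electronic energy at B3LYP-D3(BJ)/def2-SVP in the gas phase is 1.3 kcal/mol below the complex of the two partners, with C6-C9 at 1.57 Å (bond order 0.90), C1-O3 at 1.72 Å (0.63). At 75% of that stretch the path is not yet at its end: the energy there lies 29.3 kcal/mol above the minimum at the product end of the path. The step has a reaction energy of -30.6 kcal/mol in electronic energy between the minima at the two ends of the path at B3LYP-D3(BJ)/def2-SVP in the gas phase.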